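`CC(C)C[N+:7]([B-:4](F)(F)[CH2:6][CH:1]=[CH2:3])=[CH2:8]>>CC(C)C[N:7]([B:4](F)F)[CH2:8][CH2:3][CH:1]=[CH2:6]`

`COC(=O)C[N+:7]([B-:4](F)(F)[CH2:6][CH:1]=[CH2:3])=[CH2:8]>>COC(=O)C[N:7]([B:4](F)F)[CH2:8][CH2:3][CH:1]=[CH2:6]`

The pair shown is made of two reactions of a single class: each time, from left to right as drawn, a transfer of the allyl group from boron to the imine carbon within the adduct of an allylborane with an imine, over a ring of six, giving an aminoborane.

Both reactions have one molecule on each side, and the labelled atoms are joined in the same way in the two members. On the left-hand side of the isobutyl member and of the (methoxycarbonyl)methyl member, B4 carries two fluorine atoms and an allyl group attached through C6, with the double bond of that group between C1 and C3. B4 is also bonded to N7, and N7 is doubly bonded to the methylene carbon C8. The formal charges are negative on B4 and positive on N7. On the right-hand side stands a neutral aminoborane, in which N7 bears B4 and C8, and a chain runs from C8 through C3 and C1 to the terminal carbon C6. Between the two sides, C3-C8 forms and C6-B4 breaks. C1-C6 rises to a double bond, C3-C1 drops to a single bond, and N7-C8 drops to a single bond. The one group changed is the group on N7: isobutyl in the isobutyl member, (methoxycarbonyl)methyl in the (methoxycarbonyl)methyl member. On both sides of each reaction it stands directly on N7, an atom of the changing bond N7-C8. In the (methoxycarbonyl)methyl member, a methylene carbon lies between N7 and the ester group.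

Reactants and products keep the structures optimised at B3LYP-D3(BJ)/def2-SVP, where their harmonic frequencies are computed as well; neither the level nor the medium changes: each number is a reaction energy at B3LYP-D3(BJ)/def2-SVP in the gas phase; reaction energies are ranked with their signs, the more negative being the lower, and not ranked at 1.0 kcal/mol or less apart; one definition serves both members: right-hand side less left-hand side, taken between the reactant and the product, each at its lowest located minimum; the conditions behind a free energy are an ideal gas at 1 atm for each molecule, and 298.15 K. The isobutyl member's reaction energy in electronic energy amounts to -24.8 kcal/mol, the (methoxycarbonyl)methyl member's to -26.1 kcal/mol: a difference of 1.3 kcal/mol, and the (methoxycarbonyl)methyl member lies lower. In free energy, -22.8 kcal/mol is computed as the reaction energy of the isobutyl member, -24.7 kcal/mol as that of the (methoxycarbonyl)methyl member: the (methoxycarbonyl)methyl member is lower in reaction energy by 1.9 kcal/mol. The difference, the (methoxycarbonyl)methyl member's reaction energy less the isobutyl member's, is what a formal exchange would cost or give: the (methoxycarbonyl)methyl member's reaction forwards together with the isobutyl member's backwards. The isobutyl member's reaction energy shifts by +2.0 kcal/mol between electronic energy and free energy; the (methoxycarbonyl)methyl member's shifts by +1.4 kcal/mol; the difference was -1.3 kcal/mol and becomes -1.9 kcal/mol: a change of 0.6 kcal/mol. In this class, where 182 pairs of 134 reactions are counted, the median shift of a reaction energy is 1.7 kcal/mol in size, the median change of a difference 0.5 kcal/mol; eight in ten differences change by 0.9 kcal/mol or less; a lower member can be named in electronic energy in 102 pairs: in free energy the same member is lower in 87, the other in none, and the call is too close in 15; this pair was itself counted for the class. If a further pair from the class is to be judged, the difference in electronic energy is kept as the estimate in free energy, with 0.9 kcal/mol either way covering eight cases out of ten; in 87 of the 102 ranked pairs the lower member stays the same; a difference changes by 0.5 kcal/mol in the median, a reaction energy on its own shifts by 1.7 kcal/mol: at least twice as much; what is measured is the change of the kind of energy, not the error of the harmonic treatment. Carried over unchanged, this pair's difference would be off by 0.6 kcal/mol, within the 0.9 kcal/mol allowed; the (methoxycarbonyl)methyl member stays the lower member, in electronic energy and in free energy.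

How often such an estimate holds was counted on some computed cases of the class; for further cases it may hold less often.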